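A sceptic starts with what the drawing itself settles: `CC(C)[C@@]1(C)C[C@H:8]2[N:5]=[N:7][C@@H:1]1[CH:2]=[N:6]2>>CC(C)[C@@]1(C)C[CH:8]=[N:6][CH:2]=[CH:1]1.[N:7]#[N:5]`. C1 is bonded to the quaternary carbon that bears a methyl and an isopropyl group, and C8 is bonded to a methylene group. N5 and N7 form a double-bonded bridge between C1 and C8. C1 also carries C2, the carbon of the imine unit, whose nitrogen N6 is bonded to C8. The ring of C1, C2, N6, C8, the methylene and the quaternary carbon has six atoms.

Which bonds must change? C1-N7 and N5-C8 break, which sets free dinitrogen with N7-N5 as a triple bond. C1-C2 rises to a double bond, C8-N6 rises to a double bond, and N6-C2 drops to a single bond.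

As drawn, from left to right, this step is a retro-Diels-Alder loss of dinitrogen from the bicyclic adduct of an azine and an alkene.

What could be said about the height of the climb before any energy is known? The forecaster reasoned that the imine bridge supplies the second double bond for a pericyclic path. It judged that concerted loss would be much cheaper than homolysis of one carbon-nitrogen bond. The product ring would gain no heteroaromatic character, so the forecaster inferred that the driving force would come mainly from forming dinitrogen and from opening the cage.

Now the quantities have to be pinned down. What follows is electronic energy at ωB97M-V/def2-TZVP on geometries from B3LYP-D3(BJ)/def2-SVP in the gas phase wherever nothing else is named, with each barrier counted from the reactant at its lowest located minimum.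

How high is the saddle point, then? The calculation finds a 12.0 kcal/mol barrier in electronic energy above the reactant at its lowest located minimum at ωB97M-V/def2-TZVP//B3LYP-D3(BJ)/def2-SVP in the gas phase. The blind forecast of 33.0 kcal/mol for the barrier in electronic energy above the reactant at its lowest located minimum at ωB97M-V/def2-TZVP//B3LYP-D3(BJ)/def2-SVP in the gas phase came out 21.0 kcal/mol too high.

That figure still leaves out the vibrations, so what do they contribute? Their ground-state share brings a 10.0 kcal/mol barrier in electronic energy with zero-point energy above the reactant at its lowest located minimum at ωB97M-V/def2-TZVP//B3LYP-D3(BJ)/def2-SVP in the gas phase. The thermal terms bring a 10.2 kcal/mol barrier in enthalpy above the reactant at its lowest located minimum at ωB97M-V/def2-TZVP//B3LYP-D3(BJ)/def2-SVP in the gas phase. What remains is the step to the last kind of energy. Going from electronic energy to free energy (harmonic, 1 atm) at B3LYP-D3(BJ)/def2-SVP in the gas phase lowers the barrier, counted from the reactant at its lowest located minimum, by 2.3 kcal/mol, and the result is a 9.7 kcal/mol barrier in free energy (harmonic, 1 atm) above the reactant at its lowest located minimum at ωB97M-V/def2-TZVP//B3LYP-D3(BJ)/def2-SVP in the gas phase.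

Are the soft vibrations a worry? The treatment of low modes after Grimme places each vibration's entropy between that of a harmonic oscillator and that of a free rotor, the closer to the rotor the softer the vibration, while zero-point energy and enthalpy stay harmonic. With it the calculation arrives at a 9.7 kcal/mol barrier in free energy (low modes after Grimme, 1 atm) above the reactant at its lowest located minimum at ωB97M-V/def2-TZVP//B3LYP-D3(BJ)/def2-SVP in the gas phase.

One question remains, that of the standard state. The two treatments then give a 9.7 kcal/mol barrier in free energy (harmonic, 1 M) above the reactant at its lowest located minimum at ωB97M-V/def2-TZVP//B3LYP-D3(BJ)/def2-SVP in the gas phase and a 9.7 kcal/mol barrier in free energy (low modes after Grimme, 1 M) above the reactant at its lowest located minimum at ωB97M-V/def2-TZVP//B3LYP-D3(BJ)/def2-SVP in the gas phase.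

Where does the step lead? The calculation places it at a reaction energy of -34.7 kcal/mol in electronic energy between the minima at the two ends of the path at ωB97M-V/def2-TZVP//B3LYP-D3(BJ)/def2-SVP in the gas phase. A second figure is a reaction energy of -32.4 kcal/mol in electronic energy between the minima at the two ends of the path at B3LYP-D3(BJ)/def2-SVP in the gas phase. A third figure is a reaction energy of -33.7 kcal/mol in electronic energy between the separate, relaxed molecules of the two sides at ωB97M-V/def2-TZVP//B3LYP-D3(BJ)/def2-SVP in the gas phase. The blind forecast of -38.0 kcal/mol for the reaction energy in electronic energy between the separate, relaxed molecules of the two sides at ωB97M-V/def2-TZVP//B3LYP-D3(BJ)/def2-SVP in the gas phase came out 4.3 kcal/mol too low.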